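In the step `[H]/N=[CH:2]\[C:5](C)(C)[CH:4]=[O:1]>>[H]/N=[CH:2]\[O:1][CH:4]=[C:5](C)C`, C2-O1 has to be made and C5-C2 has to be broken. The steps of its class are taken from two public data sets and computed anew: those in which the same pattern of bonds between the same elements forms, breaks and changes in order.

The reactant is a neutral open-chain molecule with no ring anywhere in it. Its centre is C5, a carbon with four carbon neighbours and no hydrogen: two methyl groups, the aldehyde carbon C4 and the imine carbon C2. C4 carries one hydrogen and a double bond to O1. C2 carries one hydrogen and a double bond to a nitrogen, and that nitrogen bears one hydrogen. O1 and C2 are thus the two ends of a chain of four atoms, O1, C4, C5 and C2, and no bond joins these two ends in the reactant. At the saddle point the reacting atoms form a ring of four atoms.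

The step is a shift of C2, with its hydrogen and its nitrogen, from C5 to O1. C2-O1 forms and C5-C2 breaks; in the same step C4-O1 drops to a single bond and C5-C4 rises to a double bond. The carbon-nitrogen double bond is drawn on both sides of the arrow, and the two methyl groups stay on C5. No hydrogen changes its atom as drawn, and neither structure carries a formal charge. New in the product are the oxygen bridge between C2 and C4 and the carbon-carbon double bond: C2 now bears nitrogen, hydrogen and O1, and C5 bears two methyl groups and the double bond to C4.

Geometries from B3LYP-D3(BJ)/def2-SVP; on them electronic energies in the gas phase, barriers from the minimum at the reactant end of the path. This step's barrier is 62.5 kcal/mol at B3LYP/def2-SVP and 62.7 kcal/mol at B3LYP-D3(BJ)/def2-SVP: it moves by +0.2 kcal/mol. The class's own record, 241 steps computed alike: a median move of +0.3 kcal/mol, eight of ten from -0.4 kcal/mol to +0.7 kcal/mol: this step lies inside that span. Between B3LYP/def2-SVP and B3LYP-D3(BJ)/def2-SVP the class's median move is small, +0.3 kcal/mol: on a next step of this class computed alike it is the allowance that counts: 0.7 kcal/mol around the barrier at B3LYP/def2-SVP with the median added, as in eight of ten or more of these steps. This step's own sum, 62.8 kcal/mol, misses its barrier at B3LYP-D3(BJ)/def2-SVP by 0.1 kcal/mol: within the allowance; without the median added the miss is 0.2 kcal/mol; this step is one of the 241 steps counted.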